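Consider what the two partners carry at and beside their reacting atoms. In `CC[N+:2](=[CH2:1])[O-:4]`, C1 is a methylene end, joined by a double bond to N2. N2 bears the ethyl group and a formal positive charge, and O4, bonded to N2, carries a formal negative charge. In `FC(F)(F)[N:3]=[CH2:7]`, C7 is likewise a methylene end, joined by a double bond to N3, and N3 bears the trifluoromethyl group. Neither methylene end carries any group beyond its two hydrogens. C1 and O4 are the two ends of the three-atom unit with N2 in its middle, and C7 and N3 are the two ends of the double bond of the other partner. The reaction as drawn is `CC[N+:2](=[CH2:1])[O-:4].FC(F)(F)[N:3]=[CH2:7]>>CC[N:2]1[CH2:1][CH2:7][N:3](C(F)(F)F)[O:4]1`.

As drawn, from left to right, this step is a 1,3-dipolar cycloaddition of a nitrone to an imine. This way round is computed here as a rival to the other one; whether partners of these two kinds take it in an experiment is not said here.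

Read from the drawing, two bonds form: C1-C7 joins the two carbons, and O4-N3 joins the oxygen of one partner to the nitrogen of the other. C1-N2 drops to a single bond, and C7-N3 drops to a single bond. N2 keeps its ethyl group and N3 its trifluoromethyl group, and O4 ends up bonded to both nitrogens. The drawn product is a five-membered ring carrying both of those groups, `CCN1CCN(C(F)(F)F)O1`.

What the drawing leaves open is how the path runs between these structures. It passes through the exo transition state. The level is B3LYP-D3(BJ)/def2-SVP in the gas phase and the energies are given in electronic energy, unless something else is named; a barrier is counted from the complex of the two partners. The bond orders are of Wiberg's kind, in the IAO basis.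

The atoms to follow are C1 with C7 and O4 with N3. At 3% of the stretch of the path in which the bonds change the electronic energy at B3LYP-D3(BJ)/def2-SVP in the gas phase is 6.9 kcal/mol above the complex of the two partners, with C1-C7 at 2.66 Å (bond order 0.08), O4-N3 at 2.60 Å (0.05). Where does the transition state lie? The transition state lies at 49% of the stretch of the path in which the bonds change. The climb to it comes to a barrier of 17.1 kcal/mol in electronic energy above the complex of the two partners at B3LYP-D3(BJ)/def2-SVP in the gas phase. Beside it stands a barrier of 20.7 kcal/mol in electronic energy above the complex of the two partners at ωB97M-V/def2-TZVP//B3LYP-D3(BJ)/def2-SVP in the gas phase. C1-C7 and O4-N3 are the bonds to read again. At 50% of the stretch of the path in which the bonds change the electronic energy at B3LYP-D3(BJ)/def2-SVP in the gas phase is 17.1 kcal/mol above the complex of the two partners, with C1-C7 at 1.86 Å (bond order 0.59), O4-N3 at 2.28 Å (0.27). The point at 50% of that stretch is not the path's end: its energy stands 6.8 kcal/mol above the minimum at the product end of the path. The calculation gives a reaction energy of 10.3 kcal/mol in electronic energy between the minima at the two ends of the path at B3LYP-D3(BJ)/def2-SVP in the gas phase.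

Do the two new bonds change together or one after the other? Along the path O4-N3 lags behind C1-C7. On the path itself, C1-C7 is half changed at 45% of the stretch of the path in which the bonds change, while O4-N3 is half changed at 69% of that stretch. Which of the two has come further at the transition state? C1-C7 is further along than O4-N3 at the transition state. How far have the bond changes come there? Judged by how far the bond changes have come at the transition state, 44% on average (under 40% early, over 60% late), the transition state is central; the per cent of the stretch says where it lies on the way, which is another measure. Along the path the bonds change in one stage.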